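`N/[CH:2]=[CH:6]/[CH:4]=O`

Four atoms carry all of the change here: C2, C6, C4 and H2, and at the saddle point they form a ring of four. What has to be known before any number is asked for? To begin with, what is joined to what. The reactant `N/[CH:2]=[CH:6]/[CH:4]=O` has an amino group on C2, which also bears H2. C2 is joined by a double bond to C6, and C6 holds the aldehyde carbon C4. The products are `O=[CH2:4]` and `N[C:2]#[CH:6]`.

Reading one side against the other gives the list of changes. C2-H2 breaks. C4-H2 forms, so the hydrogen passes from C2 to the aldehyde carbon. C4-C6 breaks, and this sets the carbonyl fragment free as a molecule of its own. The double bond C2-C6 rises to a triple bond in the fragment that keeps the amino group. The whole step is `N/[CH:2]=[CH:6]/[CH:4]=O>>O=[CH2:4].N[C:2]#[CH:6]`.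

The structures say which bonds change, and there they stop. How high is the saddle point above the reactant? And how does the answer move when the same structures are handed to another level? A barrier means something only when its convention is fixed, and here barriers are counted from the minimum at the reactant end of the path; unless something else is named they are given in electronic energy, in the gas phase, at B3LYP-D3(BJ)/def2-SVP.

With that settled, the heights can be asked for. The calculation finds that on the geometries optimised at B3LYP-D3(BJ)/def2-SVP, the saddle point's and those of the minima on both sides, the barrier in electronic energy above the minimum at the reactant end of the path in the gas phase comes to 96.7 kcal/mol at B3LYP-D3(BJ)/def2-SVP, 96.7 kcal/mol at B3LYP/def2-SVP, 98.4 kcal/mol at M06-2X/def2-TZVP and 97.7 kcal/mol at ωB97M-V/def2-TZVP.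

What does the step cost between its two ends? At the geometry's own level the calculation gives a 60.1 kcal/mol reaction energy in electronic energy between the minima at the two ends of the path at B3LYP-D3(BJ)/def2-SVP in the gas phase. Leaving out the dispersion term, it gives a 59.2 kcal/mol reaction energy in electronic energy between the minima at the two ends of the path at B3LYP/def2-SVP//B3LYP-D3(BJ)/def2-SVP in the gas phase. The next level in the row yields a 54.0 kcal/mol reaction energy in electronic energy between the minima at the two ends of the path at M06-2X/def2-TZVP//B3LYP-D3(BJ)/def2-SVP in the gas phase. The remaining one yields a 55.4 kcal/mol reaction energy in electronic energy between the minima at the two ends of the path at ωB97M-V/def2-TZVP//B3LYP-D3(BJ)/def2-SVP in the gas phase.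

Now the barriers can be set against the level of the geometry, one at a time and in the same order. What does the dispersion term do to the height of this saddle point? The calculation finds that at B3LYP-D3(BJ)/def2-SVP, in electronic energy, the D3(BJ) dispersion term moves the barrier, counted from the minimum at the reactant end of the path, by 0.0 kcal/mol, which counts as about the same. What happens on the way to the second level? According to the calculation, going from B3LYP-D3(BJ)/def2-SVP to M06-2X/def2-TZVP//B3LYP-D3(BJ)/def2-SVP, in electronic energy in the gas phase, raises the barrier, counted from the minimum at the reactant end of the path, by 1.6 kcal/mol. And to the third? According to the calculation, going from B3LYP-D3(BJ)/def2-SVP to ωB97M-V/def2-TZVP//B3LYP-D3(BJ)/def2-SVP, in electronic energy in the gas phase, moves the barrier, counted from the minimum at the reactant end of the path, by 1.0 kcal/mol, which counts as about the same.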